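The groups around the reacting atoms can be read straight from the drawing of the step, `CC(C)(c1cccc(Cl)c1)[CH:9]=[O+:5][BH3-:4]>>CC(C)(c1cccc(Cl)c1)[CH2:9][O:5][BH2:4]`. C9 carries one hydrogen of its own and is bonded to a neighbouring carbon that bears two methyl groups and a chlorophenyl ring. That ring has six members, and its chlorine stands meta to the carbon that links it to the rest of the molecule. C9 is also doubly bonded to O5, which carries a formal positive charge. O5 is bonded in turn to B4, which carries a formal negative charge and three hydrogens, H4 among them.

On the right of the arrow, the former H4 stands on C9, which now has two hydrogens, B4 has two hydrogens, and the formal charges on O5 and B4 are gone. The H4-C9 bond forms, the B4-H4 bond breaks, and C9-O5 drops to a single bond. The methyl groups, the ring and its chlorine appear alike on both sides of the drawing.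

As drawn, from left to right, this step is a hydride shift from boron to carbon in the Lewis adduct of a borane and a carbonyl compound.

What a drawing of the two ends leaves open is the path between them, and a discussion of this case has to stay with what the calculation establishes for that path. Energies are given in electronic energy at B3LYP-D3(BJ)/def2-SVP in the gas phase, unless something else is named, and a barrier is counted from the minimum at the reactant end of the path. The charges are IAO charges and the bond orders are of Wiberg's kind, in the IAO basis. Along the path the bonds change in one stage.

Where does the transition state lie? The transition state lies at 4% of the stretch of the path in which the bonds change. Judged by how far the bond changes have come at the transition state, 7% on average (under 40% early, over 60% late), the transition state is early; the per cent of the stretch says where it lies on the way, which is another measure.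

How high is the barrier? The path has a 15.0 kcal/mol barrier in electronic energy above the minimum at the reactant end of the path at B3LYP-D3(BJ)/def2-SVP in the gas phase. Beside it stands a 13.5 kcal/mol barrier in electronic energy above the minimum at the reactant end of the path at ωB97M-V/def2-TZVP//B3LYP-D3(BJ)/def2-SVP in the gas phase.

The atoms to watch along the path are H4 and its two partners, C9 and B4. How long are H4-C9 and B4-H4 near the start of the stretch in which the bonds change? 4% into the stretch of the path in which the bonds change, the electronic energy at B3LYP-D3(BJ)/def2-SVP in the gas phase stands at 15.0 kcal/mol above the minimum at the reactant end of the path; H4-C9 is 2.08 Å long (bond order 0.06), B4-H4 is 1.24 Å long (0.87).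

The same two bonds, with H4 as their shared atom, are the ones to read at a second point. How long are H4-C9 and B4-H4 toward the close of that stretch? 76% into that stretch the energy stands at -10.3 kcal/mol; H4-C9 is 1.13 Å long (bond order 0.81), B4-H4 is 1.78 Å long (0.10).

The point at 76% of that stretch is not the path's end: its energy stands 26.1 kcal/mol above the minimum at the product end of the path. The calculation gives a reaction energy of -36.4 kcal/mol in electronic energy between the minima at the two ends of the path at B3LYP-D3(BJ)/def2-SVP in the gas phase.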